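`N[C:10](=O)[C@H:3]1C[NH:2]1>>N[C:10](=O)[NH+:2]1C[CH-:3]1` is the first reaction and `CN(C[CH2:13][NH2:1])[C:12](O)=[O:4]>>[H]/[N:1]=[CH:13]/CN(C)[CH:12](O)[OH:4]` is the second reaction. They share no molecule, and each is drawn with labels on the atoms whose bonds change. What goes into the first reaction?

The reactant `N[C:10](=O)[C@H:3]1C[NH:2]1` is an aziridine, a ring of three atoms made of the nitrogen N2, the carbon C3 and an unlabelled methylene carbon. N2 carries one hydrogen. C3 carries one hydrogen and, outside the ring, the carbon C10 of a primary amide group. C10 is double-bonded to an oxygen and single-bonded to an amino nitrogen. All atoms are drawn free of formal charge. Which bonds change?

Two bonds change, and both involve C10. C10-C3 breaks and C10-N2 forms. The amide group moves from the ring carbon to the ring nitrogen next to it, and it keeps its oxygen and its amino group on the way. The three ring bonds are drawn the same on both sides, and every hydrogen stays with its partner. What is there at the end that was not there at the start?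

The product `N[C:10](=O)[NH+:2]1C[CH-:3]1` still holds the ring of three atoms. N2 now has four bonds, to C10, to C3, to the methylene carbon and to its hydrogen, and it is drawn with a formal positive charge. C3 has three bonds, to N2, to the methylene carbon and to its hydrogen, and it is drawn with a formal negative charge. The two charges sit on neighbouring ring atoms, and the molecule is neutral overall. C10 now stands between two nitrogens and keeps its double-bonded oxygen. The stereo mark that C3 bears in the reactant is gone in the product. How high is the barrier of this shift, in each kind of energy?

The level is ωB97M-V/def2-TZVP on geometries from B3LYP-D3(BJ)/def2-SVP in the gas phase throughout; each barrier is counted from the minimum at the reactant end of the path. Temperature 298.15 K; zero-point and thermal terms from the frequencies at B3LYP-D3(BJ)/def2-SVP. From electronic energy to free energy, the first reaction's barrier in kcal/mol reads 68.2, 66.0 (zero-point energy added), 65.9 (enthalpy), 66.1 (free energy, harmonic, 1 atm), 66.1 (free energy, low modes after Grimme, 1 M).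

What goes into the second reaction? The reactant `CN(C[CH2:13][NH2:1])[C:12](O)=[O:4]` is an open chain. At its centre stands a nitrogen with three carbon neighbours: a methyl group, the carbon C12 of a carbamic acid group, and a chain of two carbons. C12 is double-bonded to O4 and bears a hydroxyl group. The two carbons of the chain are an unlabelled methylene carbon, bonded to the central nitrogen, and C13. C13 bears the primary amino nitrogen N1. H13 is one of the hydrogens on C13, and H1 is one of the hydrogens on N1. Which bonds change?

Two hydrogens change their partner. C13-H13 breaks and C12-H13 forms; N1-H1 breaks and O4-H1 forms. In the same step C13-N1 rises to a double bond and C12-O4 drops to a single bond. At the transition state the reacting atoms C12, H13, C13, N1, H1 and O4 form a ring of six atoms. What is new at the end?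

The product `[H]/[N:1]=[CH:13]/CN(C)[CH:12](O)[OH:4]` ends its chain in an imine: N1 keeps one hydrogen and is double-bonded to C13. C12 has four single bonds, to the central nitrogen, to the former H13, to the old hydroxyl oxygen and to O4, which with H1 is a second hydroxyl group. The carbonyl group is gone, and all atoms are drawn free of formal charge. How high is this barrier in the same five kinds of energy?

From electronic energy to free energy, the second reaction's barrier in kcal/mol reads 69.4, 65.2 (zero-point energy added), 64.2 (enthalpy), 67.3 (free energy, harmonic, 1 atm), 66.6 (free energy, low modes after Grimme, 1 M).

Where are the two alike, read off the drawings, and where do they part? Each turns one neutral molecule into one isomer, and in each a carbonyl carbon bonded to nitrogen is among the reacting atoms. The aziridine keeps its ring and its carbonyl group, moves a carbon group, and ends with two formal charges. The open chain moves two hydrogens, gives up its carbonyl group, ends with a new carbon-nitrogen double bond, and shows formal charges nowhere. The count of changing bonds differs too.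

In the second reaction a hydrogen is among the atoms whose bonds form or break, in the first reaction none is; both start from one molecule and end as one.

What does zero-point energy do to each barrier? In the calculation, zero-point energy shifts the second reaction's barrier by -4.2 kcal/mol and the first reaction's by -2.2 kcal/mol; 2.0 kcal/mol lies between the two steps, and the lower one is the second reaction's.

And the step from enthalpy to free energy? Going from enthalpy to free energy (harmonic, 1 atm) moves the second reaction's barrier by +3.1 kcal/mol and the first reaction's by +0.2 kcal/mol: the second reaction's step is the higher by 2.9 kcal/mol.

Where do the two zero-point steps stand among other computed reactions of their kind? For the amide shift, the first reaction's zero-point step, -2.2 kcal/mol, lies between the first and the last tenth of the 4,051 computed reactions from one molecule with no hydrogen among the atoms whose bonds form or break: median -1.8 kcal/mol, first and last tenth -3.3 kcal/mol and -0.8 kcal/mol. For the double hydrogen transfer, -4.2 kcal/mol is the second reaction's zero-point step; the 2,900 computed reactions from one molecule with a hydrogen among the atoms whose bonds form or break have a median of -3.7 kcal/mol, with the first tenth at -5.5 kcal/mol and the last at -2.6 kcal/mol: it lies between the two tenths.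

Does the standard state matter here? A move of the standard state from 1 atm to 1 M changes neither free-energy barrier: one species goes in and one saddle point comes out in each reaction.

How does the gap between the two barriers read at the two ends of the ladder? Set side by side, the first reaction's barrier less the second's is -1.2 kcal/mol in electronic energy and -0.5 kcal/mol in free energy (low modes after Grimme, 1 M): the gap moves by less than 1.0 kcal/mol.

How common is this order of the zero-point steps among pairs of this kind? Here the zero-point step is the lower where a hydrogen is among the atoms whose bonds form or break, as in 81 of 100 pairs of this kind.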